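Which bonds have to be made and broken in `Fc1ccccc1[C:5](/[CH:6]=[CH:7]\[CH:8]=[CH2:4])=[O:9]>>Fc1ccccc1[C:5]1=[CH:6][CH:7]=[CH:8][CH2:4][O:9]1`? One bond is made: C4-O9 forms, between the methylene end of the chain and the carbonyl oxygen. Nothing breaks. C5-O9 drops to a single bond, C7-C6 drops to a single bond and C4-C8 drops to a single bond, while C6-C5 rises to a double bond and C8-C7 rises to a double bond.

What in the reactant allows this? Along `[CH2:4]=[CH:8]/[CH:7]=[CH:6]\[C:5](=[O:9])c1ccccc1F` runs a chain of six atoms, O9, C5, C6, C7, C8 and C4, joined alternately by double and single bonds, three double and two single. O9 and C4 are its two ends. The double bond between C6 and C7 is drawn cis, with C5 and C8 on the same side of it.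

What becomes of the two ends? C4 begins as a methylene carbon double-bonded to C8, and in the product it is a ring methylene carbon singly bonded to C8 and O9. O9 begins as a carbonyl oxygen with C5 as its one neighbour, and in the product it has two neighbours, C5 and C4.

What does the product look like? Joining the ends closes a six-membered ring of O9, C5, C6, C7, C8 and C4 in `Fc1ccccc1[C:5]1=[CH:6][CH:7]=[CH:8][CH2:4][O:9]1`. C5 is double-bonded to O9 in the reactant and to C6 in the product. C8 is double-bonded to C4 in the reactant and to C7 in the product. The ring of the product therefore holds two double bonds, and C4 is its one saturated carbon.

What stays untouched? The fluorinated benzene ring remains on C5, with the fluorine on the ring carbon next to the one bonded to C5. No hydrogen moves: C4 keeps two, and C6, C7 and C8 keep one each. Reactant and product are isomers.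

Each number in a solvent rests on single points at the gas-phase geometries, in electronic energy at B3LYP-D3(BJ)/def2-SVP, and is set against the gas phase; the barrier is counted from the minimum at the reactant end of the path; up to 0.5 kcal/mol counts as about the same.

The calculation finds a barrier of 16.9 kcal/mol in the gas phase for this ring closure.

In acetonitrile the conductor-like model raises the barrier by 0.5 kcal/mol and SMD lowers it by 0.1 kcal/mol: both count as about the same as in the gas phase.

In toluene the conductor-like model raises the barrier by 0.3 kcal/mol and SMD lowers it by 0.2 kcal/mol: both count as about the same as in the gas phase.

In the conductor-like model the barrier comes out about the same in acetonitrile and in toluene: 0.2 kcal/mol apart.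

By charge is meant the IAO charge.

The labelled atoms are the chain carbons C4, C5, C6, C7 and C8 and the oxygen O9 as drawn, and the bonds that change at them are C4-O9, which forms, and C5-O9, C6-C5, C7-C6, C8-C7 and C4-C8, whose orders change.

The labelled atoms bear about as much charge, whatever its sign, at the transition state as at the reactant end of the path.

Of every 100 steps computed alike whose labelled atoms bear about as much charge, signs aside, at the transition state, acetonitrile in the conductor-like model lowers the barrier in 48, leaves it about the same in 35 and raises it in 17: this step is one of the 35 with about the same barrier; in SMD acetonitrile leaves this step's barrier about the same.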